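The ring of atoms in which the bonds change has five members at the saddle point, and the labels in `[CH2:9]=[S+:3][O-:6].CC(=O)[C:4]#[CH:7]>>CC(=O)[C:4]1=[CH:7][CH2:9][S:3][O:6]1` name them: C9, S3, O6, C4 and C7. Take the left side of the arrow one molecule at a time. In `[CH2:9]=[S+:3][O-:6]` there is a chain of three heavy atoms: the methylene carbon C9 is doubly bonded to the sulfur S3, and S3 is singly bonded to the oxygen O6. S3 bears a formal plus charge and O6 a formal minus, and the two ends of the chain are C9 and O6. The other molecule, `[CH:7]#[C:4]C(C)=O`, has a carbon-carbon triple bond between C4 and C7. C7 carries a hydrogen and C4 carries the acetyl group.

Which end of the chain meets which alkyne carbon? The labels on the right say it: C9 ends on C7 and O6 ends on C4. Right of the arrow stands `CC(=O)[C:4]1=[CH:7][CH2:9][S:3][O:6]1`, a five-membered ring with no formal charges. Going round it: C4, C7, C9, S3, O6 and back to C4. So two bonds form in this one step, C9-C7 and O6-C4, and each of them links the two molecules. C9-S3 drops to a single bond. C7-C4 drops to a double bond, and that double bond lies inside the ring. S3-O6 is drawn single on both sides of the arrow. The acetyl group stays on C4, and its carbonyl takes no part in the ring. How high is the barrier to this closure, and how far does the number shift from one calculation to the next?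

No structure was relaxed in a solvent: each number there rests on single points at the gas-phase geometries and is set against the gas phase; energies are electronic, at B3LYP-D3(BJ)/def2-SVP, the barrier counted from the complex of the two partners; 0.5 kcal/mol or less counts as about the same. For this ring closure the calculation finds a barrier of 16.5 kcal/mol in the gas phase. C7 keeps its hydrogen through the step and C9 keeps both of its hydrogens. In acetonitrile the conductor-like model lowers the barrier by 2.1 kcal/mol and SMD lowers it by 3.4 kcal/mol. In toluene the conductor-like model lowers the barrier by 1.0 kcal/mol and SMD lowers it by 2.3 kcal/mol. In the conductor-like model the barrier comes out 1.1 kcal/mol lower in acetonitrile than in toluene. Back to the drawing: O6 ends on C4, the carbon that carries the acetyl group. The charges are IAO charges. The labelled atoms are the methylene carbon C9, the sulfur S3 and the oxygen O6 of the chain and the alkyne carbons C4 and C7; at them C9-C7 and O6-C4 form, C9-S3 drops to a single bond and C7-C4 drops to a double bond. At the transition state the labelled atoms bear 0.33 e less charge, signs aside, than at the reactant end of the path. In every 100 steps computed alike whose labelled atoms bear over 0.10 e less charge, signs aside, at the transition state, acetonitrile in the conductor-like model lowers the barrier in 31, raises it in 33 and leaves it about the same in 36: this step belongs to the 31 with the lower barrier; in SMD acetonitrile lowers this step's barrier. With the geometries unchanged, a better level, ωB97M-V/def2-TZVP, gives this step a gas-phase barrier of 24.0 kcal/mol.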